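The bonds to be made and broken are named by the atom labels of the reaction `CC(=O)[C:2]1=[CH:9][C@:11]2(C(F)(F)F)[C:5](=O)[O:4][C@H:7]1[CH:6]=[CH:10]2>>O=[C:5]=[O:4].CC(=O)[c:2]1[cH:7][cH:6][cH:10][c:11](C(F)(F)F)[cH:9]1`. The step drawn here, read from left to right, is a retro-Diels-Alder loss of carbon dioxide from the bicyclic adduct of a 2-pyrone and an alkyne. Two bonds break, C11-C5 and C7-O4, and both belong to the lactone bridge of the reactant `CC(=O)[C:2]1=[CH:9][C@@:11]2(C(F)(F)F)[CH:10]=[CH:6][C@@H:7]1[O:4][C:5]2=O`. The product side holds no bond between atoms that stand unbonded in the reactant. The reactant is built of three six-membered rings that share two bridgehead atoms. C7 and C11 are these bridgeheads, and three two-atom bridges link them: C2 and C9, joined by a double bond; C6 and C10, joined by a double bond; and C5 and O4, the carbonyl carbon and the ring oxygen of the lactone. C7 carries a hydrogen, C11 a trifluoromethyl group and C2 an acetyl group. One product is carbon dioxide, `O=[C:5]=[O:4]`, made of C5, O4 and the carbonyl oxygen on C5; O4-C5 rises to a double bond. The other product, `CC(=O)[c:2]1[cH:7][cH:6][cH:10][c:11](C(F)(F)F)[cH:9]1`, is a benzene ring of the six carbons C2, C9, C11, C10, C6 and C7, with C9 between the acetyl-bearing C2 and the trifluoromethyl-bearing C11. In that ring C11-C10, C11-C9, C6-C7 and C7-C2, drawn single in the reactant, gain double-bond character, and C10-C6 and C9-C2, drawn double in the reactant, become bonds of the benzene ring. The energies are electronic, in the gas phase; the geometries come from B3LYP-D3(BJ)/def2-SVP and stay the same at both levels; reaction energies are differences between the separate, relaxed molecules of the two sides. The reaction energy of this step is -47.4 kcal/mol at M06-2X/def2-TZVP, -44.9 kcal/mol at ωB97M-V/def2-TZVP; the shift is +2.5 kcal/mol. Within the class, over 367 counted steps, the shift has a median of +2.7 kcal/mol, eight of ten from +2.4 kcal/mol to +3.2 kcal/mol; this step, one of those counted, lies inside that span. Given a further step of the class, the reaction energy at ωB97M-V/def2-TZVP is estimated as the one at M06-2X/def2-TZVP plus 2.7 kcal/mol, allowing 0.5 kcal/mol, that span's farthest reach from its median; the margin tells how well the one level can stand in for the other in this class, not how accurate either is. On this step: -47.4 kcal/mol plus 2.7 kcal/mol gives -44.7 kcal/mol; the calculation at ωB97M-V/def2-TZVP has -44.9 kcal/mol, 0.2 kcal/mol away, inside the margin.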